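`[CH:2]#[N+:9][NH-:1].COC(=O)[C:8](OC(C)=O)=[CH2:4]`

Two bonds have to be made here: C2-C4 forms and N1-C8 forms. The three-atom partner `[CH:2]#[N+:9][NH-:1]` offers its carbon end C2 and its nitrogen end N1, with N9 between them. The alkene `COC(=O)[C:8](OC(C)=O)=[CH2:4]` offers the methylene carbon C4 and the carbon C8, which carries both the acetoxy group and the methyl ester group. Along the way C4-C8 drops to a single bond, and the drawn triple bond between C2 and N9 ends as a double bond in the ring. The product `COC(=O)[C@@:8]1(OC(C)=O)[NH:1][N:9]=[CH:2][CH2:4]1` is a five-membered ring in which C8 has become a stereocentre bonded to N1. At the saddle point the reacting atoms form a ring of five atoms, and the carbonyl group of the methyl ester is s-cis to the reacting C4-C8 double bond.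

How high is the climb to that saddle point? And from where is the climb counted, which level is used, and which medium surrounds the molecules? A convention is needed before any energy appears: barriers are counted from the separated molecules; unless something else is named they are given in electronic energy, in the gas phase, at ωB97M-V/def2-TZVP//B3LYP-D3(BJ)/def2-SVP.

With that settled, the calculation gives a 5.5 kcal/mol barrier in electronic energy above the separated molecules at ωB97M-V/def2-TZVP//B3LYP-D3(BJ)/def2-SVP in the gas phase.

Is there a second place from which the same climb can be counted? For this pair of molecules one finds a 12.3 kcal/mol barrier in electronic energy above the complex of the two partners at ωB97M-V/def2-TZVP//B3LYP-D3(BJ)/def2-SVP in the gas phase. How wide is the distance between the two zeros at the level that supplied the geometries? There, counted from the complex of the two partners the barrier in electronic energy at B3LYP-D3(BJ)/def2-SVP in the gas phase is 10.7 kcal/mol higher than counted from the separated molecules. Keep basis-set superposition in mind: with a double-zeta basis, partners that sit close use each other's basis functions, so the complex and the saddle point both come out a few kcal/mol too low relative to the separated molecules.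

Next comes the level of theory, with every geometry left untouched. Computed this way, keeping the structures of the saddle point and of the minima on both sides as B3LYP-D3(BJ)/def2-SVP gave them, the barrier in electronic energy above the separated molecules in the gas phase is -1.8 kcal/mol at B3LYP-D3(BJ)/def2-SVP, -1.8 kcal/mol at B3LYP-D3(BJ)/6-31G(d), 3.1 kcal/mol at B3LYP-D3(BJ)/def2-TZVP and 5.5 kcal/mol at ωB97M-V/def2-TZVP. Against the geometry's own level, going from B3LYP-D3(BJ)/def2-SVP to B3LYP-D3(BJ)/6-31G(d)//B3LYP-D3(BJ)/def2-SVP, in electronic energy in the gas phase, moves the barrier, counted from the separated molecules, by 0.1 kcal/mol, which counts as about the same. With the triple-zeta basis, going from B3LYP-D3(BJ)/def2-SVP to B3LYP-D3(BJ)/def2-TZVP//B3LYP-D3(BJ)/def2-SVP, in electronic energy in the gas phase, raises the barrier, counted from the separated molecules, by 4.8 kcal/mol.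

What does a surrounding medium do to the same saddle point? Two continuum models were applied for each of two solvents. For acetonitrile, going from the gas phase to a conductor-like polarizable continuum model of acetonitrile at B3LYP-D3(BJ)/def2-SVP, in electronic energy, raises the barrier, counted from the separated molecules, by 2.9 kcal/mol. With the other model of the same solvent, going from the gas phase to the SMD (solvation model based on density) continuum model of acetonitrile at B3LYP-D3(BJ)/def2-SVP, in electronic energy, raises the barrier, counted from the separated molecules, by 2.1 kcal/mol. For toluene, going from the gas phase to a conductor-like polarizable continuum model of toluene at B3LYP-D3(BJ)/def2-SVP, in electronic energy, raises the barrier, counted from the separated molecules, by 1.7 kcal/mol. Finally, going from the gas phase to the SMD (solvation model based on density) continuum model of toluene at B3LYP-D3(BJ)/def2-SVP, in electronic energy, moves the barrier, counted from the separated molecules, by 0.8 kcal/mol, which counts as about the same.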